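Notes to self, for later: nitrone plus alkyne, read from the drawing outward. In `[CH2:6]=[N+:4]([O-:9])CC(=O)OC` the nitrogen N4 carries a formal plus charge and the oxygen O9 on it a formal minus charge. C6 is a bare methylene end, double-bonded to N4. The third group on N4 is a methylene that leads on to the methyl ester group, so the ester sits one carbon away from N4. In `[CH:2]#[C:3]c1ccccn1` the triple bond is terminal: C2 carries the one hydrogen, and C3 carries the pyridine ring, attached at the ring carbon next to the ring nitrogen.

With labels, the whole step is `COC(=O)C[N+:4](=[CH2:6])[O-:9].c1ccc([C:3]#[CH:2])nc1>>COC(=O)C[N:4]1[CH2:6][CH:2]=[C:3](c2ccccn2)[O:9]1`. The step drawn here, read from left to right, is a 1,3-dipolar cycloaddition of a nitrone to an alkyne.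

Reading the drawing: C6-C2 forms and O9-C3 forms, so the methylene end C6 goes to the hydrogen-bearing carbon C2, and O9 goes to C3, the carbon with the pyridine ring. C6-N4 drops to a single bond. C2-C3 is drawn triple in the alkyne and double in the new ring. That ring, as drawn, has five atoms: N4, C6, C2, C3 and O9. The ester arm stays outside it on N4, and the pyridine ring stays outside it on C3.

Left open by the drawing: where the transition state lies, how high it stands, and whether the two new bonds change together or one after the other.

Energies are given in electronic energy at B3LYP-D3(BJ)/def2-SVP in the gas phase and a barrier is counted from the complex of the two partners, unless something else is named. The charges are IAO charges and the bond orders are of Wiberg's kind, in the IAO basis.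

C6 and O9 are the atoms of the nitrone to keep in view, C2 and C3 those of the alkyne. At 24% of the stretch of the path in which the bonds change, the electronic energy at B3LYP-D3(BJ)/def2-SVP in the gas phase is 10.5 kcal/mol above the complex of the two partners, with C6-C2 at 2.34 Å (bond order 0.19), O9-C3 at 2.37 Å (0.13).

Where does the transition state lie? The transition state is reached at 36% of the stretch of the path in which the bonds change.

How high is that saddle point? The calculation gives a barrier of 12.1 kcal/mol at B3LYP-D3(BJ)/def2-SVP in the gas phase, in electronic energy, above the complex of the two partners. Beside it stands a barrier of 15.1 kcal/mol at ωB97M-V/def2-TZVP//B3LYP-D3(BJ)/def2-SVP in the gas phase, in electronic energy, above the complex of the two partners.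

Then back to the same pairs, C6 with C2 and O9 with C3. At 51% of the stretch of the path in which the bonds change, the electronic energy at B3LYP-D3(BJ)/def2-SVP in the gas phase is 8.1 kcal/mol above the complex of the two partners, with C6-C2 at 1.92 Å (bond order 0.62), O9-C3 at 2.13 Å (0.40).

At 51% of that stretch the path is not yet at its end: the energy there lies 56.4 kcal/mol above the minimum at the product end of the path. The step has a reaction energy of -48.3 kcal/mol at B3LYP-D3(BJ)/def2-SVP in the gas phase, in electronic energy, between the minima at the two ends of the path.

Do C6-C2 and O9-C3 change together or one after the other? Along the path O9-C3 lags behind C6-C2. C6-C2 reaches half of its change at 45% of the stretch of the path in which the bonds change, and O9-C3 reaches half of its change at 62% of that stretch.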